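The forecaster thought at once of a ring of six atoms closing between the two molecules of `Cl/[CH:7]=[CH:5]/[CH:6]=[CH2:9].c1cc(C[CH:8]=[O:3])co1>>Cl[C@@H:7]1[CH:5]=[CH:6][CH2:9][O:3][C@@H:8]1Cc1ccoc1`. As drawn, from left to right, this step is a hetero-Diels-Alder reaction of a diene with a heterodienophile. Partner A is `[CH2:9]=[CH:6]/[CH:5]=[CH:7]/Cl`, which bears C5, C6, C7 and C9, and partner B is `[O:3]=[CH:8]Cc1ccoc1`, which bears O3 and C8. What do the structures settle by themselves? C7 carries the chlorine and C9 is the methylene end of the diene, while C8 is the carbonyl carbon and O3 the carbonyl oxygen. Two bonds form, C7-C8 and C9-O3. C5-C6 rises to a double bond, and C7-C5, C6-C9 and C8-O3 each drop to a single bond. What the drawing leaves open is the height of the barrier, the length of each forming bond and the position of the saddle point.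

The forecaster reasoned that partner A would bring no strong donor and that a simple aliphatic aldehyde would offer no strong polarization to lower the barrier. It thought that the loss of conjugation in the diene would add a further penalty. The forecaster reasoned that C7-C8 should be the shorter forming bond at the transition state, since the diene end C7 should attack the electrophilic carbonyl carbon C8. The forecaster expected C9-O3 to stay the longer one because oxygen would be the less electrophilic end. The forecaster concluded that both bonds would be partly formed and that the transition state would be central.

Is there one saddle point linking the two sides? The path is endo, and its transition state has a single imaginary frequency of 540i cm-1. Along this path, along the path the bonds change in one stage. How is the motion of that mode shared out? C7-C8 makes up 55% of the stretching of the two forming bonds in the imaginary mode, and C9-O3 makes up 45% of the stretching of the two forming bonds in the imaginary mode.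

What does the climb cost? Energies are given in electronic energy at ωB97M-V/def2-TZVP//B3LYP-D3(BJ)/def2-SVP in the gas phase and a barrier is counted from the separated molecules, unless something else is named. Bending each molecule into its saddle-point shape comes at a price, and the electronic distortion energy of partner B at B3LYP-D3(BJ)/def2-SVP in the gas phase, 14.7 kcal/mol, is smaller than that of partner A, 28.0 kcal/mol. The distorted pair then meets with an electronic interaction energy of -24.7 kcal/mol between the two distorted partners at the transition state at B3LYP-D3(BJ)/def2-SVP in the gas phase. The 28.0 kcal/mol of electronic energy to distort partner A, the 14.7 kcal/mol of electronic energy to distort partner B and the electronic interaction energy of -24.7 kcal/mol between them add up to the barrier of 18.0 kcal/mol in electronic energy above the separated molecules at B3LYP-D3(BJ)/def2-SVP in the gas phase. The climb to the saddle point comes out as a barrier of 24.5 kcal/mol in electronic energy above the separated molecules at ωB97M-V/def2-TZVP//B3LYP-D3(BJ)/def2-SVP in the gas phase. The blind forecast of 27.0 kcal/mol for the barrier in electronic energy above the separated molecules at ωB97M-V/def2-TZVP//B3LYP-D3(BJ)/def2-SVP in the gas phase came out 2.5 kcal/mol too high. And the far side of the saddle point? Next comes a reaction energy that comes to -29.0 kcal/mol in electronic energy between the separate, relaxed molecules of the two sides at ωB97M-V/def2-TZVP//B3LYP-D3(BJ)/def2-SVP in the gas phase.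

How long are the forming bonds at the saddle point? The optimised structure has a C7-C8 distance of 2.09 Å at the transition state. The forecast of 2.05 Å for C7-C8 came out 0.04 Å too short, which counts as a hit. For the carbon-oxygen bond it has a C9-O3 distance of 1.98 Å. The forecast of 2.45 Å for C9-O3 came out 0.47 Å too long. For scale, the path ends with a C7-C8 distance of 1.54 Å at the product end of the path and a C9-O3 distance of 1.42 Å.

Distances are one measure, and a second one needs its definition: the charges are IAO charges and the bond orders are of Wiberg's kind, in the IAO basis, at B3LYP-D3(BJ)/def2-SVP. The forming bonds stand at a bond order of 0.44 for C7-C8 at the transition state and a bond order of 0.38 for C9-O3. The carbon frame of partner A shows a bond order of 1.43 for C5-C6, a bond order of 1.38 for C7-C5 and a bond order of 1.44 for C6-C9. The carbonyl group of partner B shows a bond order of 1.44 for C8-O3. What do these values come to as progress? C7-C8 has made 46% of its change in bond order, and C9-O3 has made 39% of its change in bond order. The two forming bonds have made 42% of their change in bond order on average, with a synchronicity of 0.92 at the transition state. The blind forecast that the transition state would be central holds: the saddle point is central.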